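`CO[B:6](OC)[C@H:8]1[CH:2]=[CH:1][C:7](c2ccoc2)=[CH:5]1`

Two methoxy groups sit on boron B6, and B6 sits on C8, the sole saturated ring carbon, which also carries one hydrogen. Beside C8 stand the ring carbons C2 and C5, each with one hydrogen, and C7, between C1 and C5, carries a furan ring. The reaction as drawn is `CO[B:6](OC)[C@H:8]1[CH:2]=[CH:1][C:7](c2ccoc2)=[CH:5]1>>CO[B:6](OC)[C@@H:2]1[CH:8]=[CH:5][C:7](c2ccoc2)=[CH:1]1`. Read off the drawing, B6-C2 forms and B6-C8 breaks. C2-C1 drops to a single bond and C7-C5 drops to a single bond, while C8-C5 rises to a double bond and C1-C7 rises to a double bond.

As drawn, from left to right, this step is a [1,5]-sigmatropic shift of a boryl group around a cyclopentadiene ring. The two sides of this step are mirror images of one molecule, which a drawing without stereo marks does not show: the step is degenerate.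

The forecaster reasoned that the empty p orbital of boron would engage the C2-C1 pi bond as B6-C8 lengthened. It judged a concerted shift likelier than a dissociation into two charged fragments. The forecaster pictured a single smooth passage through one saddle. The forecaster reasoned that C2 and C8 were alike, both simple ring carbons with hydrogen. A transition state about halfway should result, with boron roughly equidistant from the two carbons. The breaking of B6-C8 and the forming of B6-C2 should then be synchronous. The forecaster argued that the oxygen lone pairs of the methoxy groups would make boron less electrophilic. That should raise the barrier. The forecaster judged its height by weighing this damping against the ease it assigned to a shift of boron.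

For the path itself, unless something else is named, an energy here is an electronic energy at B3LYP-D3(BJ)/def2-SVP in the gas phase, and a barrier is counted from the minimum at the reactant end of the path. Bond orders are Wiberg bond orders in the IAO basis and charges are IAO charges. Turning to B6 and its two carbons C2 and C8, 23% into the stretch of the path in which the bonds change, the electronic energy at B3LYP-D3(BJ)/def2-SVP in the gas phase stands at 6.3 kcal/mol above the minimum at the reactant end of the path; B6-C2 is 2.16 Å long (bond order 0.14), B6-C8 is 1.63 Å long (0.80).

Where on the way from C8 to C2 does the transition state lie? The transition state lies at 52% of the stretch of the path in which the bonds change. The blind forecast that the transition state would be central holds: judged by how far the bond changes have come at the transition state, 51% on average (under 40% early, over 60% late), the transition state is central; the per cent of the stretch says where it lies on the way, which is another measure.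

For the height of the saddle point, the calculation arrives at a barrier of 15.0 kcal/mol in electronic energy above the minimum at the reactant end of the path at ωB97M-V/def2-TZVP//B3LYP-D3(BJ)/def2-SVP in the gas phase. Beside it stands a barrier of 14.7 kcal/mol in electronic energy above the minimum at the reactant end of the path at B3LYP-D3(BJ)/def2-SVP in the gas phase. The blind forecast of 22.0 kcal/mol for the barrier in electronic energy above the minimum at the reactant end of the path at B3LYP-D3(BJ)/def2-SVP in the gas phase was 7.3 kcal/mol too high.

The blind forecast that the path would run in one stage holds: along the path the bonds change in one stage. Concerning the sequence of B6-C2 and B6-C8, the forecast that the two bonds would change together along the path is left without a verdict here.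

Beyond the saddle point, back at B6 and its carbons C2 and C8, 73% into the stretch of the path in which the bonds change, the electronic energy at B3LYP-D3(BJ)/def2-SVP in the gas phase stands at 8.6 kcal/mol above the minimum at the reactant end of the path; B6-C2 is 1.64 Å long (bond order 0.77), B6-C8 is 2.09 Å long (0.18). At 73% of that stretch the path is not yet at its end: the energy there lies 7.6 kcal/mol above the minimum at the product end of the path. The calculation gives a reaction energy of 1.0 kcal/mol in electronic energy between the minima at the two ends of the path at B3LYP-D3(BJ)/def2-SVP in the gas phase.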